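Which number is "the barrier" of this step, and how does it change with the kind of energy quoted?

The azide `N#Cc1cccc([N:1]=[N+:2]=[N-:5])c1` has N1 bonded to a benzene ring that carries a cyano group meta to it, and N5 stands at the free end of the chain. The alkyne `c1coc([C:3]#[CH:9])n1` carries an oxazole ring on C3, joined through the ring carbon between oxygen and nitrogen, and a hydrogen on C9. The step as drawn is `N#Cc1cccc([N:1]=[N+:2]=[N-:5])c1.c1coc([C:3]#[CH:9])n1>>N#Cc1cccc(-[n:1]2[n:2][n:5][cH:9][c:3]2-c2ncco2)c1`. As drawn, from left to right, this step is a 1,3-dipolar cycloaddition of an azide to an alkyne. Two bonds form: N1-C3 and N5-C9. The product holds a five-membered triazole ring. The aryl group and the oxazole ring stand on neighbouring atoms of that ring.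

The forecaster reasoned that the cyano group would make the azide a somewhat better electron acceptor. It also reasoned that the oxazole ring would lower the orbitals of the alkyne. The forecaster concluded that both partners would be electron-poor, so the frontier orbitals should match poorly. The neighbouring placement of the two substituents was thought to add to the barrier. The forecaster argued that trading the triple bond and the azide for two sigma bonds and a triazole ring should be strongly exothermic. It expected conjugation among the three rings to give some stabilisation, and that the neighbouring placement would cost a little.

Here the level is ωB97M-V/def2-TZVP//B3LYP-D3(BJ)/def2-SVP in the gas phase, energies are told in electronic energy and a barrier is measured from the separated molecules, save where something else is named. The calculation gives a barrier of 17.4 kcal/mol in electronic energy above the separated molecules at ωB97M-V/def2-TZVP//B3LYP-D3(BJ)/def2-SVP in the gas phase. As to the height of the saddle point, the blind forecast of 24.0 kcal/mol for the barrier in electronic energy above the separated molecules at ωB97M-V/def2-TZVP//B3LYP-D3(BJ)/def2-SVP in the gas phase was 6.6 kcal/mol too high.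

The next kind of energy brings a barrier of 17.9 kcal/mol in electronic energy with zero-point energy above the separated molecules at ωB97M-V/def2-TZVP//B3LYP-D3(BJ)/def2-SVP in the gas phase. Then comes a barrier of 17.7 kcal/mol in enthalpy above the separated molecules at ωB97M-V/def2-TZVP//B3LYP-D3(BJ)/def2-SVP in the gas phase. Free energy is the next kind, and here the step has a barrier of 30.2 kcal/mol in free energy (harmonic, 1 atm) above the separated molecules at ωB97M-V/def2-TZVP//B3LYP-D3(BJ)/def2-SVP in the gas phase. Going from electronic energy to free energy (harmonic, 1 atm) at B3LYP-D3(BJ)/def2-SVP in the gas phase raises the barrier, counted from the separated molecules, by 12.8 kcal/mol. A different treatment of the low modes gives a barrier of 31.7 kcal/mol in free energy (low modes after Grimme, 1 atm) above the separated molecules at ωB97M-V/def2-TZVP//B3LYP-D3(BJ)/def2-SVP in the gas phase.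

The standard state of a free energy says at which concentration or pressure each molecule is counted; for dissolved species the reference is a fixed molar concentration in place of a fixed gas pressure. On that footing the step stands at a barrier of 28.4 kcal/mol in free energy (harmonic, 1 M) above the separated molecules at ωB97M-V/def2-TZVP//B3LYP-D3(BJ)/def2-SVP in the gas phase. With the other treatment of the low modes, the figure is a barrier of 29.8 kcal/mol in free energy (low modes after Grimme, 1 M) above the separated molecules at ωB97M-V/def2-TZVP//B3LYP-D3(BJ)/def2-SVP in the gas phase.

What remains is where the step leads. The path ends with a reaction energy that comes to -65.2 kcal/mol in electronic energy between the minima at the two ends of the path at ωB97M-V/def2-TZVP//B3LYP-D3(BJ)/def2-SVP in the gas phase. The same path shows a reaction energy that comes to -63.1 kcal/mol in electronic energy between the minima at the two ends of the path at B3LYP-D3(BJ)/def2-SVP in the gas phase. The separated partners show a reaction energy that comes to -72.8 kcal/mol in electronic energy between the separate, relaxed molecules of the two sides at ωB97M-V/def2-TZVP//B3LYP-D3(BJ)/def2-SVP in the gas phase. The blind forecast of -55.0 kcal/mol for the reaction energy in electronic energy between the separate, relaxed molecules of the two sides at ωB97M-V/def2-TZVP//B3LYP-D3(BJ)/def2-SVP in the gas phase was 17.8 kcal/mol too high.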